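Look at the two molecules before anything else. The first is `Br[c:3]1[cH:2][cH:1]o[cH:8]1`, a five-membered ring holding one oxygen. C1 and C8 are the two ring carbons bonded to that oxygen; C3 bears the bromine and is the neighbour of C8, while C2 carries only a hydrogen and is the neighbour of C1. The second molecule is `CS(=O)(=O)[C:9](C)=[CH2:7]`. Its double bond joins C7, a plain methylene end, to C9, and C9 holds both a methyl group and the methylsulfonyl group.

What has to happen to reach `CS(=O)(=O)[C@:9]1(C)[C@H:8]2O[C@H:1]([CH:2]=[C:3]2Br)[CH2:7]1`? Two bonds form. C1-C7 is a new bond, and C8-C9 is a new bond as well. Read the rest off the drawing. C1-C2 drops to a single bond, C3-C8 drops to a single bond, C7-C9 drops to a single bond, and C2-C3 rises to a double bond. So the substituted carbon C9 ends up beside the bromine-bearing C3, with C8 between them, and the oxygen becomes a bridge from C1 to C8. At the saddle point the reacting atoms form a ring of six atoms, and the approach is endo.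

Now to the energies, and you need the convention once: barriers are counted from the separated molecules; unless something else is named they are given in electronic energy, in the gas phase, at B3LYP-D3(BJ)/def2-SVP. That is also the level at which the saddle point and the minima on both sides were optimised; every other level you will meet is a single point on those structures.

Here are the open questions. How far does the barrier of this one step differ when the level is changed? Which way does each change go? How does the reaction energy come out at each level?

Take the shifts one level at a time, starting with the level that keeps the name of the geometry's own and changes only the basis set. In the calculation, going from B3LYP-D3(BJ)/def2-SVP to B3LYP-D3(BJ)/def2-TZVP//B3LYP-D3(BJ)/def2-SVP, in electronic energy in the gas phase, raises the barrier, counted from the separated molecules, by 6.5 kcal/mol. What about the next level? There, going from B3LYP-D3(BJ)/def2-SVP to PBE0-D3(BJ)/def2-TZVP//B3LYP-D3(BJ)/def2-SVP, in electronic energy in the gas phase, raises the barrier, counted from the separated molecules, by 2.4 kcal/mol. And for the remaining one, going from B3LYP-D3(BJ)/def2-SVP to ωB97M-V/def2-TZVP//B3LYP-D3(BJ)/def2-SVP, in electronic energy in the gas phase, raises the barrier, counted from the separated molecules, by 5.7 kcal/mol.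

With the shifts in hand, you can take in the barriers themselves, in the same order of levels: on the geometries optimised at B3LYP-D3(BJ)/def2-SVP, the saddle point's and those of the minima on both sides, the barrier in electronic energy above the separated molecules in the gas phase comes to 12.7 kcal/mol at B3LYP-D3(BJ)/def2-SVP, 19.2 kcal/mol at B3LYP-D3(BJ)/def2-TZVP, 15.1 kcal/mol at PBE0-D3(BJ)/def2-TZVP and 18.4 kcal/mol at ωB97M-V/def2-TZVP.

What does the step give back? The starting level yields a -15.2 kcal/mol reaction energy in electronic energy between the separate, relaxed molecules of the two sides at B3LYP-D3(BJ)/def2-SVP in the gas phase. Next in the order comes a -7.9 kcal/mol reaction energy in electronic energy between the separate, relaxed molecules of the two sides at B3LYP-D3(BJ)/def2-TZVP//B3LYP-D3(BJ)/def2-SVP in the gas phase. The third level has a -17.4 kcal/mol reaction energy in electronic energy between the separate, relaxed molecules of the two sides at PBE0-D3(BJ)/def2-TZVP//B3LYP-D3(BJ)/def2-SVP in the gas phase. The fourth level returns a -16.2 kcal/mol reaction energy in electronic energy between the separate, relaxed molecules of the two sides at ωB97M-V/def2-TZVP//B3LYP-D3(BJ)/def2-SVP in the gas phase.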